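Begin with what hangs on the six-atom chain in `CC/[CH:5]=[CH:8]/[O:1][CH2:7]/[CH:4]=[CH:6]\C`. An ethyl group sits on C5, and C5 is double-bonded to C8. C8 carries the ether oxygen O1, and O1 is joined to C7, a methylene carbon. C7 is joined to C4, and C4 is double-bonded to C6, which bears a methyl group. The ethyl group and the methyl group therefore stand on the two carbons that have to meet. As drawn, the ethyl group and O1 lie trans across their double bond, while the methyl group and C7 lie cis across theirs.

This is an allyl vinyl ether, and the change is a Claisen rearrangement. Written out with its labels, it is `CC/[CH:5]=[CH:8]/[O:1][CH2:7]/[CH:4]=[CH:6]\C>>CC[C@@H:5]([C@@H:6](C)[CH:4]=[CH2:7])[CH:8]=[O:1]`. C5-C6 forms and O1-C7 breaks. Around them, C8-O1 rises to a double bond, C7-C4 rises to a double bond, C5-C8 drops to a single bond and C4-C6 drops to a single bond.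

Both paths make and break these same bonds, and in each the reacting atoms form a ring of six atoms. What separates them is the shape of that ring: one path goes through a chair, the other through a boat. The chair path ends at `[CH2:7]=[CH:4][C@H:6](C)[C@@H:5]([CH:8]=[O:1])CC` and the boat path at `[CH2:7]=[CH:4][C@H:6](C)[C@H:5]([CH:8]=[O:1])CC`. These two products differ in configuration at C5, the carbon with the ethyl group, and share the configuration at C6.

The forecaster reasoned that a chair would keep the two partial bonds staggered. A boat would force eclipsing between the two fragments. The forecaster mistakenly thought that the boat would also bring the methyl and ethyl groups closer across the forming bond; with one double bond trans and the other cis, a boat sets them further apart than a chair does. The cis methyl on C6 should take a pseudoaxial site in the chair, and that cost should trim the gap a little. The forecaster expected that the chair would have the lower barrier by a gap trimmed in this way.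

Barriers are counted from the reactant at its lowest located minimum; unless something else is named they are given in electronic energy, in the gas phase, at ωB97M-V/def2-TZVP//B3LYP-D3(BJ)/def2-SVP. The blind forecast that the chair path would have the lower barrier holds: the barrier in electronic energy above the reactant at its lowest located minimum at ωB97M-V/def2-TZVP//B3LYP-D3(BJ)/def2-SVP in the gas phase on the chair path, 32.0 kcal/mol, is lower than that on the boat path, 37.5 kcal/mol. As to the size of the gap, the blind forecast of 4.5 kcal/mol for the gap by which the chair path would lie below the other, both barriers taken in electronic energy above the reactant at its lowest located minimum at ωB97M-V/def2-TZVP//B3LYP-D3(BJ)/def2-SVP in the gas phase, came out 1.0 kcal/mol too small, which counts as a hit. In the calculation, the barrier in electronic energy above the reactant at its lowest located minimum at ωB97M-V/def2-TZVP//B3LYP-D3(BJ)/def2-SVP in the gas phase of the chair path lies 5.5 kcal/mol below that of the boat path, and the chair path is favoured over the boat path, of the paths computed.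

Now the product side. Each product carries an aldehyde group at C8 and a terminal double bond between C4 and C7. On the energy of that change, the reaction energy in electronic energy between the separate, relaxed molecules of the two sides at ωB97M-V/def2-TZVP//B3LYP-D3(BJ)/def2-SVP in the gas phase on the boat path, -16.2 kcal/mol, and that on the chair path, -16.4 kcal/mol, are about the same.

Next come the transition states themselves. The two bonds to watch are C5-C6 and O1-C7. Bond orders are Wiberg bond orders in the IAO basis, at B3LYP-D3(BJ)/def2-SVP. The transition state is central in both paths. The two paths are about the same in the mean share of their change in bond order that the two forming and breaking bonds have made and the share of its change in bond order that C5-C6 has made, all at the transition state.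

Take the chair path. O1-C7 is further along than C5-C6 at the chair transition state, and O1-C7 has covered 57% of the way to its product bond order at the chair transition state. The boat path comes next. At the boat transition state, C5-C6 is less advanced than O1-C7, and O1-C7 has covered 62% of the way to its product bond order at the boat transition state. Set side by side, the synchronicity at the boat transition state, 0.59, is smaller than that at the chair transition state, 0.68.

For a second look at the two barriers, the barrier in electronic energy above the reactant at its lowest located minimum at B3LYP-D3(BJ)/def2-SVP in the gas phase on the boat path, 31.1 kcal/mol, is higher than that on the chair path, 26.5 kcal/mol.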